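Each of the nine acetates in this series has the layout of `C[C:4](=[O:6])[O:8][C@H:1](c1cccc(F)c1)[CH3:2]`: C1 carries the acetate oxygen O8, the methyl carbon C2 and the group that varies, C2 holds H2, and O6 is the carbonyl oxygen on C4. For the 3-fluorophenyl member the step is drawn as `C[C:4](=[O:6])[O:8][C@H:1](c1cccc(F)c1)[CH3:2]>>C[C:4]([OH:6])=[O:8].Fc1cccc([CH:1]=[CH2:2])c1`. The H2-O6 bond forms, H2-C2 breaks and C1-O8 breaks. C2-C1 rises to a double bond, O8-C4 rises to a double bond, and C4-O6 drops to a single bond. In all nine members the reacting atoms form a ring of six atoms at the transition state.

What differs stands directly on C1. Seven members carry a benzene ring there: 3-fluorophenyl, 3-chlorophenyl and 3-cyanophenyl have their group meta to C1, 4-methylphenyl, 4-(methoxycarbonyl)phenyl and 4-cyanophenyl have theirs para, and 2-fluorophenyl has its fluorine ortho. In the 3-furyl member, `C[C:4](=[O:6])[O:8][C@H:1]([CH3:2])c1ccoc1`, C1 bears a five-membered ring containing one oxygen. In the trifluoroacetyl member, `CC(=O)O[C@H](C)C(=O)C(F)(F)F`, it bears a carbonyl carbon that also holds a trifluoromethyl group.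

From these structures the forecaster reasoned that the group on C1 would govern the barrier through its power to support or oppose positive charge at C1. The forecaster expected that 4-methylphenyl would be lowest, with the 3-furyl member just above it. The ortho fluorine should give back a lone pair to offset its pull, and the forecaster judged that 2-fluorophenyl would come next. Halogens at a meta position would only withdraw, and the forecaster thought that chlorine would withdraw a little less than fluorine. That would put 3-chlorophenyl before 3-fluorophenyl. The para ester group was expected to stand above these as an acceptor. The cyano group was thought to be a stronger acceptor, and the forecaster reasoned that 3-cyanophenyl would come before 4-cyanophenyl. The forecaster expected that the trifluoroacetyl member would have the highest barrier, with an electron-poor carbonyl on C1 and no ring to spread the charge.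

Unless something else is named, an energy here is an electronic energy at ωB97M-V/def2-TZVP on geometries from B3LYP-D3(BJ)/def2-SVP in the gas phase, and a barrier is counted from the reactant at its lowest located minimum. Concerning the sequence of barriers, the blind forecast that the barriers would rise in the order the 4-methylphenyl member, the 3-furyl member, the 2-fluorophenyl member, the 3-chlorophenyl member, the 3-fluorophenyl member, the 4-(methoxycarbonyl)phenyl member, the 3-cyanophenyl member, the 4-cyanophenyl member and the trifluoroacetyl member holds as far as the calculation tells them apart: in rising order of the barrier in electronic energy above the reactant at its lowest located minimum at ωB97M-V/def2-TZVP//B3LYP-D3(BJ)/def2-SVP in the gas phase: the 3-furyl member, 48.4 kcal/mol, and the 4-methylphenyl member, 48.7 kcal/mol, about the same; the 2-fluorophenyl member, 49.8 kcal/mol, and the 3-fluorophenyl member, 50.0 kcal/mol, and the 4-(methoxycarbonyl)phenyl member, 50.0 kcal/mol, and the 3-chlorophenyl member, 50.2 kcal/mol, and the 4-cyanophenyl member, 50.7 kcal/mol, and the 3-cyanophenyl member, 50.8 kcal/mol, about the same; the trifluoroacetyl member, 52.0 kcal/mol. Across the nine acetates the calculation gives a range of 3.6 kcal/mol between the lowest and the highest value of the barrier in electronic energy above the reactant at its lowest located minimum at ωB97M-V/def2-TZVP//B3LYP-D3(BJ)/def2-SVP in the gas phase in the series.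

Which other quantity moves with the barrier from member to member? For the overall step, in rising order of the reaction energy in electronic energy between the separate, relaxed molecules of the two sides at ωB97M-V/def2-TZVP//B3LYP-D3(BJ)/def2-SVP in the gas phase: the trifluoroacetyl member, 15.2 kcal/mol; the 3-furyl member, 17.5 kcal/mol, and the 3-fluorophenyl member, 18.0 kcal/mol, and the 4-(methoxycarbonyl)phenyl member, 18.0 kcal/mol, and the 4-cyanophenyl member, 18.0 kcal/mol, and the 4-methylphenyl member, 18.0 kcal/mol, and the 2-fluorophenyl member, 18.2 kcal/mol, and the 3-chlorophenyl member, 18.2 kcal/mol, and the 3-cyanophenyl member, 18.4 kcal/mol, about the same.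

Turning to the bonds at the transition state, by bond order is meant the Wiberg bond order in the IAO basis, by charge the IAO charge, at B3LYP-D3(BJ)/def2-SVP. The transition state is central in all nine members. The three forming and breaking bonds have made 50% of their change in bond order on average at the transition state of the 4-methylphenyl member, and the three forming and breaking bonds have made 51% of their change in bond order on average at the transition state of the trifluoroacetyl member. Among the bonds that form and break, at the transition state of the 4-methylphenyl member, H2-O6 is less advanced than C1-O8, and at the transition state of the 4-methylphenyl member, H2-C2 is less advanced than C1-O8. How evenly do the bonds change across the members? On that question, in rising order of the synchronicity at the transition state: the 3-furyl member, 0.79, and the 4-methylphenyl member, 0.80, and the 2-fluorophenyl member, 0.82, and the 3-chlorophenyl member, 0.83, and the 3-fluorophenyl member, 0.83, and the 3-cyanophenyl member, 0.84, and the 4-(methoxycarbonyl)phenyl member, 0.84, and the 4-cyanophenyl member, 0.84, about the same; the trifluoroacetyl member, 0.90. For the carbonyl oxygen that takes up H2, in rising order of the charge on O6 at the transition state: the 3-furyl member, -0.50 e, and the 4-methylphenyl member, -0.50 e, and the 2-fluorophenyl member, -0.49 e, and the 3-chlorophenyl member, -0.49 e, and the 3-cyanophenyl member, -0.49 e, and the 3-fluorophenyl member, -0.49 e, and the 4-(methoxycarbonyl)phenyl member, -0.49 e, and the 4-cyanophenyl member, -0.49 e, about the same; the trifluoroacetyl member, -0.44 e.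

Does the C1-O8 distance at the transition state go along with the barrier? The para-substituted members show a C1-O8 distance of 2.18 Å at the transition state of the 4-methylphenyl member, a C1-O8 distance of 2.12 Å at the transition state of the 4-(methoxycarbonyl)phenyl member and a C1-O8 distance of 2.11 Å at the transition state of the 4-cyanophenyl member. The meta-substituted members show a C1-O8 distance of 2.13 Å at the transition state of the 3-fluorophenyl member, a C1-O8 distance of 2.13 Å at the transition state of the 3-chlorophenyl member and a C1-O8 distance of 2.11 Å at the transition state of the 3-cyanophenyl member. The three others show a C1-O8 distance of 2.14 Å at the transition state of the 2-fluorophenyl member, a C1-O8 distance of 2.17 Å at the transition state of the 3-furyl member and a C1-O8 distance of 2.00 Å at the transition state of the trifluoroacetyl member.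

Among the nine members, in every pair that differs in both, the lower barrier in electronic energy above the reactant at its lowest located minimum at ωB97M-V/def2-TZVP//B3LYP-D3(BJ)/def2-SVP in the gas phase goes with the longer C1-O8 distance at the transition state; in one further pair the barrier differs though that distance does not.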